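Look first at what sits on the reacting atoms. In `CC[C:3]#[N+:8][N-:6]C` an ethyl group stands on C3 and a methyl group on N6, and N8 between them carries neither. In `[CH:2]#[C:5]C1CC1` the cyclopropyl group stands on C5, and C2 bears only a hydrogen. Here is the step as drawn: `CC[C:3]#[N+:8][N-:6]C.C1CC1[C:5]#[CH:2]>>CC[c:3]1[n:8][n:6](C)[c:5](C2CC2)[cH:2]1`. As drawn, from left to right, this step is a 1,3-dipolar cycloaddition of a nitrile imine to an alkyne. Which bonds must form? You can read that off the labels: C3-C2 forms and N6-C5 forms. The product has a ring of five atoms.

From the structures alone, how high would you put the barrier? The forecaster reasoned that the alkyl groups would donate only weakly. It reasoned that the cyclopropyl group would give a little extra conjugation. The forecaster concluded that the barrier should lie in the range of cycloadditions with unactivated alkynes. And how much energy should the step release? The forecaster reasoned that two pi bonds would be traded for two sigma bonds. It expected the loss of the high-energy dipole and the new ring to add to that release.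

Now you need a convention. Energies are given in electronic energy at ωB97M-V/def2-TZVP//B3LYP-D3(BJ)/def2-SVP in the gas phase and a barrier is counted from the separated molecules, unless something else is named. So how high is the saddle point? The calculation gives a 7.6 kcal/mol barrier above the separated molecules, in electronic energy at ωB97M-V/def2-TZVP//B3LYP-D3(BJ)/def2-SVP in the gas phase. The blind forecast of 13.0 kcal/mol for the barrier in electronic energy above the separated molecules at ωB97M-V/def2-TZVP//B3LYP-D3(BJ)/def2-SVP in the gas phase came out 5.4 kcal/mol too high.

But from where do you count? Start at the complex and the climb comes to an 11.1 kcal/mol barrier above the complex of the two partners, in electronic energy at ωB97M-V/def2-TZVP//B3LYP-D3(BJ)/def2-SVP in the gas phase. How far apart do the two zeros lie for the method of the geometries? Counted from the complex of the two partners the barrier in electronic energy at B3LYP-D3(BJ)/def2-SVP in the gas phase is 5.0 kcal/mol higher than counted from the separated molecules. One caution: in a basis of this size each partner borrows the other's basis functions once the two are close, which lowers the complex and the transition state by a few kcal/mol against the separated molecules (basis-set superposition).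

Now keep the structures and change only the method. Keeping the structures of the saddle point and of the minima on both sides as B3LYP-D3(BJ)/def2-SVP gave them, the barrier in electronic energy above the separated molecules in the gas phase is 4.3 kcal/mol at B3LYP-D3(BJ)/def2-SVP, 9.6 kcal/mol at B3LYP/6-31G(d), 3.2 kcal/mol at B3LYP-D3(BJ)/6-31G(d), 9.2 kcal/mol at ωB97X-D/def2-TZVP and 7.6 kcal/mol at ωB97M-V/def2-TZVP. How far does each change move the number? In electronic energy in the gas phase, the change from B3LYP-D3(BJ)/def2-SVP to B3LYP/6-31G(d)//B3LYP-D3(BJ)/def2-SVP raises the barrier, counted from the separated molecules, by 5.3 kcal/mol. In electronic energy in the gas phase, the change from B3LYP-D3(BJ)/def2-SVP to B3LYP-D3(BJ)/6-31G(d)//B3LYP-D3(BJ)/def2-SVP lowers the barrier, counted from the separated molecules, by 1.1 kcal/mol, while in electronic energy in the gas phase, the change from B3LYP-D3(BJ)/def2-SVP to ωB97X-D/def2-TZVP//B3LYP-D3(BJ)/def2-SVP raises the barrier, counted from the separated molecules, by 4.9 kcal/mol.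

And the surroundings? Two solvents come last, each in two models. The barrier, counted from the separated molecules, rises by 1.9 kcal/mol on the way from the gas phase into a conductor-like polarizable continuum model of acetonitrile, at B3LYP-D3(BJ)/def2-SVP, in electronic energy, and the barrier, counted from the separated molecules, rises by 1.7 kcal/mol on the way from the gas phase into the SMD (solvation model based on density) continuum model of acetonitrile, at B3LYP-D3(BJ)/def2-SVP, in electronic energy. The barrier, counted from the separated molecules, rises by 1.1 kcal/mol on the way from the gas phase into a conductor-like polarizable continuum model of toluene, at B3LYP-D3(BJ)/def2-SVP, in electronic energy, and the barrier, counted from the separated molecules, rises by 1.2 kcal/mol on the way from the gas phase into the SMD (solvation model based on density) continuum model of toluene, at B3LYP-D3(BJ)/def2-SVP, in electronic energy.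

Where does the step lead? The path has a reaction energy of -106.2 kcal/mol between the minima at the two ends of the path, in electronic energy at B3LYP-D3(BJ)/def2-SVP in the gas phase. It also has a reaction energy of -109.5 kcal/mol between the minima at the two ends of the path, in electronic energy at ωB97M-V/def2-TZVP//B3LYP-D3(BJ)/def2-SVP in the gas phase. The step has a reaction energy of -113.2 kcal/mol between the separate, relaxed molecules of the two sides, in electronic energy at ωB97M-V/def2-TZVP//B3LYP-D3(BJ)/def2-SVP in the gas phase. The blind forecast of -65.0 kcal/mol for the reaction energy in electronic energy between the separate, relaxed molecules of the two sides at ωB97M-V/def2-TZVP//B3LYP-D3(BJ)/def2-SVP in the gas phase came out 48.2 kcal/mol too high.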